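`C/[N:7]=[CH:3]/[CH:6]=[CH:9]\[O:8][C:5](=O)c1ccoc1>>C[N:7](/[CH:3]=[CH:6]\[CH:9]=[O:8])[C:5](=O)c1ccoc1`

`C[Si](C)(C)C[C:5](=O)[O:8]/[CH:9]=[CH:6]\[CH:3]=[N:7]\C>>C[Si](C)(C)C[C:5](=O)[N:7](C)/[CH:3]=[CH:6]\[CH:9]=[O:8]`

As drawn, from left to right, either reaction is a 1,5-shift of an acyl group from oxygen to nitrogen.

The two structures differ at one spot, the group on C5. The 3-furyl member carries a furan ring there, joined through a ring carbon; that ring has five atoms, one of them oxygen. The (trimethylsilyl)methyl member carries a methylene carbon there, and this carbon is bonded to a silicon bearing three methyl groups. The rest of the molecule is shared. C5 is the carbonyl carbon of an ester, and its single-bonded oxygen, O8, starts an open chain running through C9, C6 and C3 to N7. C9 and C6 are joined by a double bond, and C3 and N7 form an imine, with a methyl group on N7. In both members, N7-C5 forms and O8-C5 breaks. Along the chain, N7-C3 drops to a single bond, C3-C6 rises to a double bond, C6-C9 drops to a single bond and C9-O8 rises to a double bond. The varied group sits directly on C5, the atom that gains one of these bonds and loses the other. Each product is an amide: N7 carries its methyl group, C5 and C3, and the chain ends in an aldehyde at C9.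

The level B3LYP-D3(BJ)/def2-SVP and the gas phase apply to every barrier here; the two barriers have the same kind of zero: the reactant at its lowest located minimum; a gap is called only where it is larger than 1.0 kcal/mol; one set of geometries, from B3LYP-D3(BJ)/def2-SVP, serves both kinds of energy, and the harmonic frequencies come from there too; the zero-point-corrected energy is the electronic energy plus the zero-point energy of the harmonic vibrations. In electronic energy one finds a barrier of 12.6 kcal/mol for the 3-furyl member and of 13.7 kcal/mol for the (trimethylsilyl)methyl member; the gap is 1.1 kcal/mol, and the lower barrier is the 3-furyl member's. In the zero-point-corrected energy, the 3-furyl member has a barrier of 12.2 kcal/mol and the (trimethylsilyl)methyl member one of 13.4 kcal/mol; between the two lies a gap of 1.2 kcal/mol, the 3-furyl member being the lower. Going from electronic energy to the zero-point-corrected energy, the barrier of the 3-furyl member moves by -0.4 kcal/mol, that of the (trimethylsilyl)methyl member by -0.3 kcal/mol; the gap, the (trimethylsilyl)methyl member's barrier less the 3-furyl member's, goes from +1.1 kcal/mol to +1.2 kcal/mol: a move of 0.1 kcal/mol. Over 171 counted pairs, made of 150 reactions of this class, a gap moves by 0.1 kcal/mol in the median where a barrier moves by 0.2 kcal/mol (sizes alone), and by 0.3 kcal/mol or less in eight pairs of ten; among the 104 pairs with a called gap in electronic energy the order is the same in the zero-point-corrected energy for 100, the other way round for none and too close to call for 4; this pair is one of those counted. If a further pair of this class is in question, carry the gap over from electronic energy to the zero-point-corrected energy unchanged and allow 0.3 kcal/mol, which covers eight cases of ten; a single barrier is another matter: its median move, 0.2 kcal/mol, is at least twice the gap's, 0.1 kcal/mol; these numbers are on the change of the kind of energy alone, not on how true the harmonic treatment is. With 0.1 kcal/mol, the move of this pair's gap lies within the allowance of 0.3 kcal/mol; the order of the two holds, with the 3-furyl member the lower in electronic energy as in the zero-point-corrected energy.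

How often such an estimate holds was counted on some computed cases of the class; for further cases it may hold less often.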